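In the reaction `c12c(NC(=O)/C1=C\c1cnc[nH]1)ccc(NC(=O)[C:9]#[CH:4])c2.C1([N:8]=[N+:6]=[N-:2])CCCCC1>>n1c[nH]c(c1)/C=C1/c2cc(ccc2NC1=O)NC(=O)[c:9]1[n:2][n:6][n:8](C2CCCCC2)[cH:4]1`, which of the new bonds, C4-N8 or C9-N2, is the shorter at the saddle point? The drawing shows a cycloaddition of an azide to a terminal alkyne that gives the 1,4-triazole. The labels locate the reacting atoms. C4 is the alkyne carbon that bears hydrogen, and C9 is the alkyne carbon joined to the carbonyl carbon of the amide group. The nitrogen of that amide stands on the benzene ring of a fused bicyclic lactam, whose exocyclic double bond reaches an imidazole ring; none of these atoms carries a label. In the azide, N8 bears the cyclohexyl group, N6 is the central atom with a formal positive charge, and N2 is the terminal atom with a formal negative charge. C4-N8 and C9-N2 form, and no atom leaves either molecule. The product holds a new five-membered ring. Its ring atoms are C4, C9, N2, N6 and N8. In the product the cyclohexyl group stands on N8, next to C4, and the amide carbonyl stands on C9, next to N2. Energies and structures stem from a neural network potential, OrbMol v2. The potential approximates ωB97M-V/def2-TZVPD. Geometries and energies both include a correction from a small network taught on like steps at the potential's target DFT level.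

Are C4-N8 and C9-N2 equally long at the transition state? C9-N2 in the transition structure, 2.25 Å, is longer than C4-N8, 2.09 Å. GFN2-xTB supplied both the charges and the Wiberg bond orders. The forming bonds show C4-N8 with a bond order of 0.26 at the saddle point and C9-N2 with a bond order of 0.23. What of the triple bond C4-C9, and of the double bonds N8-N6 and N6-N2 drawn in the azide? The computed saddle point has C4-C9 with a bond order of 2.56, N8-N6 with a bond order of 1.49 and N6-N2 with a bond order of 2.09. For comparison, the product structure has C4-N8 of length 1.34 Å at the end of the path and C9-N2 measuring 1.36 Å at the product end of the path.

How high does the barrier lie, and where does the step finish in energy? Numbers mean gas-phase electronic energy, counted from the isolated molecules. This step has a barrier that comes to 15.6 kcal/mol. The overall balance is a -84.4 kcal/mol reaction energy between the separated, relaxed molecules of the two sides. One initial conformer lies behind the barrier.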